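Which bonds change between the labelled atoms in `O=[c:1]1[o:7][n:3][c:5](-[c:6]2ccc(-c3ccoc3)nc2)[o:2]1>>O=[C:1]=[O:7].c1cc(-c2cc[c:6]([N:3]=[C:5]=[O:2])cn2)co1`, and how high is the barrier of this step? The reactant `O=[c:1]1[o:7][n:3][c:5](-[c:6]2ccc(-c3ccoc3)nc2)[o:2]1` has a five-membered ring of C1, O7, N3, C5 and O2, and its two ring carbons carry different groups. C1 bears a carbonyl oxygen outside the ring and stands between the two ring oxygens, O2 and O7. C5 bears the pyridine ring through C6; inside the ring it has a double bond to N3 and a single bond to O2. N3 carries no substituent, and its other ring neighbour is O7. On the pyridine ring, one ring carbon separates C6 from the ring nitrogen, and the carbon para to C6 carries a furan ring, attached through a carbon one removed from the furan oxygen. As drawn, from left to right, this step is a loss of carbon dioxide from a dioxazolone to an isocyanate (the Lossen type). Three bonds break in this step and one forms. C1-O2 and N3-O7 break, which opens the five-membered ring at two places and separates C1, with O7 and the carbonyl oxygen, from N3 and C5. C6-C5 breaks as well, and C6-N3 forms, so the pyridine ring passes from the carbon C5 to the nitrogen N3. C5-O2 rises to a double bond, and O7-C1 rises to a double bond. The pyridine and furan rings stand unchanged on both sides of the arrow, and no hydrogen changes its place. One molecule gives two: in carbon dioxide `O=[C:1]=[O:7]`, C1 now bears two doubly bonded oxygens, and in `[O:2]=[C:5]=[N:3][c:6]1ccc(-c2ccoc2)nc1` the pyridine ring bears the new isocyanate group through its nitrogen N3. Both barriers count from the reactant at its lowest located minimum, at B3LYP-D3(BJ)/def2-SVP, with geometries and harmonic frequencies of that level, as an ideal gas at 298.15 K and 1 atm; in this class one molecule passes through the saddle point. The Gibbs free energy of activation is the electronic barrier plus the changes in zero-point energy and thermal enthalpy, plus the entropy term, which is minus the temperature times the change in entropy. This reaction's barrier: 41.7 kcal/mol in electronic energy, 37.2 kcal/mol in free energy; the correction is -4.5 kcal/mol. The entropy term alone comes to -2.0 kcal/mol: a single molecule keeps its translation and nearly all its rotation on the way to the saddle point. 233 reactions counted for the class: a median correction of -4.2 kcal/mol, four in five between -4.8 kcal/mol and -3.7 kcal/mol; here it lies inside that range. What to try on a further reaction of the class: take off 4.2 kcal/mol, allow a margin of 0.6 kcal/mol; at least four cases in five stayed inside that. Here: 37.5 kcal/mol with the median correction, 37.2 kcal/mol by the calculation: 0.3 kcal/mol apart, inside the margin.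

How often such an estimate holds was counted on some computed cases of the class; for further cases it may hold less often.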